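Groups at the reacting atoms, as drawn in `C[C:2](C)=[CH:6][CH2:1][O:8][S@@:7](=O)c1ccc([N+](=O)[O-])cc1>>C[C:2](C)([CH:6]=[CH2:1])[S@:7](=O)(c1ccc([N+](=O)[O-])cc1)=[O:8]`: two methyl groups sit on C2, one hydrogen sits on C6, two hydrogens sit on C1, and S7 carries a benzene ring with a nitro group para to the sulfur, plus an oxygen double-bonded to it that takes no part in the bond changes.

As drawn, from left to right, this step is a [2,3] rearrangement of an allyl sulfinate to an allyl sulfone.

On the reactant side the molecule is the sulfinate. C2 is double-bonded to C6, C6 is singly bonded to the methylene carbon C1, and C1 is tied through O8 to S7. O8 is the bridging oxygen here, with two neighbours, C1 and S7.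

On the product side the molecule is the sulfone, an isomer of the sulfinate. S7 now has four neighbours: the benzene ring, two double-bonded oxygens and C2. C2 has four carbon-or-sulfur neighbours: the two methyl groups, S7 and C6. C6 and C1 make up a vinyl group with a methylene end, attached to C2.

The new sigma bond is C2-S7. The bond that is gone is C1-O8. C2-C6 drops to a single bond. C6-C1 rises to a double bond. O8-S7 rises to a double bond, and O8 ends up with S7 as its one neighbour. At the transition state the reacting atoms C1, C6, C2, S7 and O8 form a ring of five atoms.

Each reaction energy is taken between the reactant and the product, each at its lowest located minimum; the comparison is of electronic energies in the gas phase; one set of geometries, optimised at B3LYP-D3(BJ)/def2-SVP, serves both levels.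

The reaction energy of this step is 0.9 kcal/mol at B3LYP-D3(BJ)/def2-SVP, -12.0 kcal/mol at ωB97M-V/def2-TZVP, a shift of -12.9 kcal/mol; the two levels give the reaction energy opposite signs.

Within the class, over 97 counted steps, shifts run from -15.5 kcal/mol to -13.5 kcal/mol in eight cases of ten, with a median of -14.6 kcal/mol; this step, one of those counted, lies over that span.

For a further step of this class, take 14.6 kcal/mol off the value at B3LYP-D3(BJ)/def2-SVP, and the result estimates its reaction energy at ωB97M-V/def2-TZVP; the margin is 1.1 kcal/mol (how far the span above reaches from its median); what the margin covers is the shift's spread among the counted steps, not the error of either level.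

For this step the rule yields 0.9 kcal/mol less 14.6 kcal/mol, that is -13.7 kcal/mol; the value computed at ωB97M-V/def2-TZVP is -12.0 kcal/mol; the difference, 1.7 kcal/mol, is outside the margin.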